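The bonds that have to be made and broken carry their atom labels in the reaction `C1CC1[N+:2](=[CH2:8])[O-:9].C/[N:1]=[CH:6]/CC(F)(F)F>>C[N:1]1[O:9][N:2](C2CC2)[CH2:8][C@@H:6]1CC(F)(F)F`. As drawn, from left to right, this step is a 1,3-dipolar cycloaddition of a nitrone to an imine. This way round is one of two ways in which these two partners could add; calculation alone does not settle which way such partners take in an experiment. On the left stands the nitrone `[CH2:8]=[N+:2]([O-:9])C1CC1`. Its N2 carries a formal positive charge and three substituents: the cyclopropyl group, O9, which carries a formal negative charge, and the methylene carbon C8, joined to N2 by a double bond. Beside it stands the imine `C/[N:1]=[CH:6]/CC(F)(F)F`, with a methyl group on N1 and a double bond from N1 to C6. C6 carries one hydrogen and a trifluoroethyl group. On the right stands one neutral molecule, `C[N:1]1[O:9][N:2](C2CC2)[CH2:8][C@@H:6]1CC(F)(F)F`, with no formal charges. Two bonds are new there: C8-C6 joins the methylene end of the nitrone to the imine carbon, and O9-N1 joins the nitrone oxygen to the imine nitrogen. They close a saturated five-membered ring in the sequence N1, O9, N2, C8, C6. No connection between atoms is gone. C8-N2 drops to a single bond, and C6-N1 drops to a single bond. C6, with its hydrogen and trifluoroethyl group, is a stereocentre, its configuration as drawn. Reaction energies are differences between the separate, relaxed molecules of the two sides; the energies are electronic, in the gas phase; the two levels differ in how the energy is computed, not in the structures: the geometries are those of B3LYP-D3(BJ)/def2-SVP. The reaction energy of this step is 1.2 kcal/mol at B3LYP-D3(BJ)/def2-SVP, -2.2 kcal/mol at ωB97M-V/def2-TZVP; the shift is -3.4 kcal/mol; the reaction energy's sign turns between the two levels. In this class, with 73 steps counted, the shift has its median at -2.9 kcal/mol; -5.4 kcal/mol to -1.5 kcal/mol holds eight of ten; not among those counted, this step lies inside that span. For a further step in this class, its reaction energy at B3LYP-D3(BJ)/def2-SVP less 2.9 kcal/mol stands for the one at ωB97M-V/def2-TZVP, usually to within 2.5 kcal/mol (how far that span reaches from its median); that margin is on the change of level alone; 2.5 kcal/mol of margin on a median of 2.9 kcal/mol is more than half: what carries to a further step is the direction of the shift more than its size. For this step the rule yields 1.2 kcal/mol less 2.9 kcal/mol, that is -1.7 kcal/mol; at ωB97M-V/def2-TZVP the calculation gives -2.2 kcal/mol; the two values lie 0.5 kcal/mol apart, inside the margin; taken over unchanged, the value at B3LYP-D3(BJ)/def2-SVP would lie 3.4 kcal/mol from the one at ωB97M-V/def2-TZVP.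

How often such an estimate holds was counted on some computed cases of the class; for further cases it may hold less often.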